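I start from the drawing: `[CH:8]#[N+:7][CH2-:1].C[Se][CH:5]=[CH2:6]>>C[Se][C@H:5]1[CH2:1][N:7]=[CH:8][CH2:6]1`. Two bonds have to be made, C8-C6 and C1-C5. I find no bond drawn as breaking. C6-C5 drops to a single bond, and C8-N7 drops from a triple to a double bond.

The step drawn here, read from left to right, is a 1,3-dipolar cycloaddition of a nitrile ylide to an alkene.

I read the atoms. C8 is the end of the ylide that carries one hydrogen. C1 is its methylene end, and N7 stands between them. C5 holds the selenium with its methyl group, and C6 is the bare methylene end of the alkene. So C1 goes to the carbon bearing selenium, and C8 goes to the terminal carbon. C5, C1, N7, C8 and C6 make a five-membered ring in the product, and the selenium group stays on C5.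

Now the open questions. How high is the climb to the saddle point? What does the reaction energy come to? How far do these numbers differ from level to level?

I fix the structures. The saddle point and the minima on both sides were optimised at B3LYP-D3(BJ)/def2-SVP. Every other level here is a single point on those structures.

The setting, unless another is named: electronic energy, B3LYP-D3(BJ)/def2-SVP, the gas phase, with a barrier measured from the separated molecules. For the climb to the saddle point, the calculation gives a barrier that comes to 4.3 kcal/mol above the separated molecules, in electronic energy at B3LYP-D3(BJ)/def2-SVP in the gas phase. From the two molecules to the ring, it has a reaction energy that comes to -70.4 kcal/mol between the separate, relaxed molecules of the two sides, in electronic energy at B3LYP-D3(BJ)/def2-SVP in the gas phase.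

I take one basis set after another. I keep the functional and swap the basis set. What does the saddle point come to there? On the same geometries I get a barrier that comes to 5.6 kcal/mol above the separated molecules, in electronic energy at B3LYP-D3(BJ)/def2-TZVP//B3LYP-D3(BJ)/def2-SVP in the gas phase. Going from B3LYP-D3(BJ)/def2-SVP to B3LYP-D3(BJ)/def2-TZVP//B3LYP-D3(BJ)/def2-SVP, in electronic energy in the gas phase, raises the barrier, counted from the separated molecules, by 1.3 kcal/mol. For the whole step I now have a reaction energy that comes to -65.9 kcal/mol between the separate, relaxed molecules of the two sides, in electronic energy at B3LYP-D3(BJ)/def2-TZVP//B3LYP-D3(BJ)/def2-SVP in the gas phase.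

Then I go back to the basis set of the geometry's own level and swap the functional. How high is the saddle point here? On those geometries I now find a barrier that comes to 6.5 kcal/mol above the separated molecules, in electronic energy at ωB97X-D/def2-SVP//B3LYP-D3(BJ)/def2-SVP in the gas phase. For the whole step I read a reaction energy that comes to -78.7 kcal/mol between the separate, relaxed molecules of the two sides, in electronic energy at ωB97X-D/def2-SVP//B3LYP-D3(BJ)/def2-SVP in the gas phase. Going from B3LYP-D3(BJ)/def2-SVP to ωB97X-D/def2-SVP//B3LYP-D3(BJ)/def2-SVP, in electronic energy in the gas phase, raises the barrier, counted from the separated molecules, by 2.2 kcal/mol. Outside that comparison, ωB97M-V/def2-TZVP, which benchmarks usually find more accurate, gives this step a reaction energy of -76.3 kcal/mol on the same geometries.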